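`C[C:9]1(NO)[C:7](=O)[CH:2]1[NH2:5]`

Notes to self, starting at the ring of four reacting atoms at the saddle point, C7, N5, C2 and C9, in `C[C:9]1(NO)[C:7](=O)[CH:2]1[NH2:5]>>C/[C:9](NO)=[CH:2]\[C:7](=O)[NH2:5]`. This step is classed by the bonds that change in it: a carbon-nitrogen bond forms, a carbon-carbon bond breaks, a carbon-nitrogen bond breaks and a carbon-carbon single bond becomes a double bond; the other members are steps that start from one molecule, taken from two public data sets and computed anew, that share this pattern. The class takes in which changing bonds share an atom and leaves out all else in a structure; in size the members go up to 10 non-hydrogen atoms. The reactant is a cyclopropanone: a three-membered ring of the carbons C2, C7 and C9. C7 is the carbonyl carbon. C9 is a quaternary centre carrying a methyl group and a hydroxyamino group, the latter attached through its nitrogen. C2 carries one hydrogen and the amino group, whose nitrogen is N5. C7 and N5 are both bonded to C2, which puts them two bonds apart through that carbon. The amino nitrogen changes carbons: C7-N5 forms and N5-C2 breaks. The three-membered ring opens at C7-C9, which breaks. C9-C2 rises to a double bond. The product is an open-chain amide with no ring: C7 now bears its oxygen and N5, C2 bears C7 and one hydrogen on the new double bond, and C9 bears the methyl and hydroxyamino groups at the other end of it. Both barriers count from the minimum at the reactant end of the path, at B3LYP-D3(BJ)/def2-SVP in the gas phase, with geometries and harmonic frequencies of that level; in this class one molecule passes through the saddle point. No vibration is ever at rest; what all of them keep at absolute zero is the zero-point energy, and its change enters the barrier. With zero-point energy the barrier of this step reads 45.8 kcal/mol, in electronic energy 47.9 kcal/mol: they differ by the correction, -2.1 kcal/mol. In the 387 steps counted for this class the median correction is -2.6 kcal/mol, four in five from -3.4 kcal/mol to -1.6 kcal/mol; this step's correction lies inside that range. The rule to carry over: electronic barrier less 2.6 kcal/mol gives the barrier with zero-point energy, within 1.0 kcal/mol for at least four in five counted steps. 47.9 kcal/mol less 2.6 kcal/mol leaves 45.3 kcal/mol; computed: 45.8 kcal/mol; the gap, 0.5 kcal/mol, lies inside the margin.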